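The reactant `C[C@@H:6]([CH2:4][OH:5])[NH:8][CH:3]=O` carries three groups on the stereocentre C6: a methyl group, a hydroxymethyl arm made of C4 and O5, and the nitrogen N8 of a formamide unit. N8 bears one hydrogen and is joined to the formyl carbon C3, which holds its own hydrogen and a carbonyl oxygen. The hydroxyl hydrogen H5 sits on O5. With labels the step is written `C[C@H:6]([NH:8][CH:3]=O)[CH2:4][OH:5]>>[H]/[N:8]=[CH:6]\C.[O:5]=[CH2:4].O=[CH2:3]`. Three fragments leave it: the imine `[H]/N=C\C` and two molecules of `C=O`, one built from C4 and O5, the other from C3 and its oxygen.

Reading the two sides against each other gives the list of changes. The O5-H5 bond breaks and the C3-H5 bond forms, so the hydroxyl hydrogen ends on the formyl carbon. The C6-C4 bond breaks, which frees the hydroxymethyl arm. The N8-C3 bond breaks, which frees the formyl unit. C4-O5 rises to a double bond, and C6-N8 rises to a double bond. The reacting atoms H5, O5, C4, C6, N8 and C3 close a ring of six atoms at the transition state.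

From the structures alone, the forecaster expected a costly passage. It reasoned that cleaving the amide linkage would give up the delocalisation of the nitrogen lone pair into the carbonyl group. The forecaster judged the carbon-carbon bond to be an ordinary single bond with nothing to assist its cleavage, and it thought the formyl carbon a poor place to receive a hydrogen. The barrier should therefore stand above that of common hydrogen transfers. On the sequence, the forecaster expected the hydrogen transfer to come ahead of the carbon-carbon cleavage, so that the new bond to hydrogen would change sooner. The forecaster assumed that the fragments would be less stable than the reactant, and it inferred that the transition state would come late. It expected a single pass with no intermediate.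

Two conventions are needed for what comes next. For the energies, energies are given in electronic energy at B3LYP-D3(BJ)/def2-SVP in the gas phase, unless something else is named, and a barrier is counted from the minimum at the reactant end of the path. For the bonds, by bond order is meant the Wiberg bond order in the IAO basis.

How do the four bonds of the ring stand partway up the climb? The calculation gives a point for that: 25% into the stretch of the path in which the bonds change, the electronic energy at B3LYP-D3(BJ)/def2-SVP in the gas phase stands at 64.3 kcal/mol above the minimum at the reactant end of the path; C3-H5 is 1.68 Å long (bond order 0.10), O5-H5 is 1.00 Å long (0.75), C6-C4 is 2.33 Å long (0.63), N8-C3 is 1.41 Å long (1.12). The place to look next is the product end of the stretch, and in particular the amide linkage there: 99% into that stretch the energy stands at 64.0 kcal/mol; C3-H5 is 1.11 Å long (bond order 0.89), O5-H5 is 2.27 Å long (0.01), C6-C4 is 2.91 Å long (0.01), N8-C3 is 1.99 Å long (0.32).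

How high is the top of the path? The calculation gives an 83.7 kcal/mol barrier in electronic energy above the minimum at the reactant end of the path at B3LYP-D3(BJ)/def2-SVP in the gas phase. On the same geometries the second functional gives a 92.9 kcal/mol barrier in electronic energy above the minimum at the reactant end of the path at ωB97M-V/def2-TZVP//B3LYP-D3(BJ)/def2-SVP in the gas phase. Against the path's own value, the blind forecast of 52.0 kcal/mol for the barrier in electronic energy above the minimum at the reactant end of the path at B3LYP-D3(BJ)/def2-SVP in the gas phase came out 31.7 kcal/mol too low.

Where along the stretch does that top lie? According to the calculation, the transition state lies at 39% of the stretch of the path in which the bonds change. As to its character, the blind forecast that the transition state would be late does not hold: judged by how far the bond changes have come, the transition state is central.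

The two bonds to H5 can be taken as a pair: along the path O5-H5 and C3-H5 change together. The amide linkage is a separate matter, and here along the path C3-H5 changes before N8-C3. On the hydrogen transfer against the carbon-carbon cleavage, the blind forecast that C3-H5 would change before C6-C4 along the path has the numbers leaning against it: partway up the climb they put C6-C4 ahead, though not by enough on every measure for a firm call. On the number of passes, the forecast that the path would run in one stage holds: along the path the bonds change in one stage.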